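`CC[CH:9]=[N+:8]=[N-:4].C[C:6]#[C:1]c1ccccn1`

We start at the board with the ring of five reacting atoms at the saddle point, C9, N8, N4, C1 and C6, in the step `CC[CH:9]=[N+:8]=[N-:4].C[C:6]#[C:1]c1ccccn1>>CC[C@@H:9]1[N:8]=[N:4][C:1](c2ccccn2)=[C:6]1C`. As drawn, from left to right, this step is a 1,3-dipolar cycloaddition of a diazo compound to an alkyne.

Let us read the drawing. In the diazo compound C9 carries the ethyl group and a hydrogen, N8 is the central nitrogen with the formal positive charge, and N4 is the terminal nitrogen with the formal negative charge. In the alkyne C1 bears the pyridine ring and C6 bears the methyl group. Two bonds form: C9-C6 and N4-C1. C9-N8 drops to a single bond, and C6-C1 drops to a double bond. The product on the right of the board has a five-membered ring.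

We optimise the saddle point and the minima on both sides at B3LYP-D3(BJ)/def2-SVP, and each further level is a single point on those structures. How high is the saddle point at the level of its own geometry? And what number does each further level give for it?

For a start, energies are given in electronic energy at B3LYP-D3(BJ)/def2-SVP in the gas phase and a barrier is counted from the separated molecules, unless something else is named. The calculation gives a barrier of 11.9 kcal/mol above the separated molecules, in electronic energy at B3LYP-D3(BJ)/def2-SVP in the gas phase. For the two sides of the step we write down a -60.0 kcal/mol reaction energy between the separate, relaxed molecules of the two sides, in electronic energy at B3LYP-D3(BJ)/def2-SVP in the gas phase.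

Now we take the same structures to ωB97M-V/def2-TZVP. Here we have a barrier of 15.2 kcal/mol above the separated molecules, in electronic energy at ωB97M-V/def2-TZVP//B3LYP-D3(BJ)/def2-SVP in the gas phase. Beside it on the board goes a -61.5 kcal/mol reaction energy between the separate, relaxed molecules of the two sides, in electronic energy at ωB97M-V/def2-TZVP//B3LYP-D3(BJ)/def2-SVP in the gas phase. Going from B3LYP-D3(BJ)/def2-SVP to ωB97M-V/def2-TZVP//B3LYP-D3(BJ)/def2-SVP, in electronic energy in the gas phase, raises the barrier, counted from the separated molecules, by 3.3 kcal/mol.

What about ωB97X-D/6-311+G(d,p), our remaining level? Its single points come to a barrier of 15.3 kcal/mol above the separated molecules, in electronic energy at ωB97X-D/6-311+G(d,p)//B3LYP-D3(BJ)/def2-SVP in the gas phase. For the two sides we note a -62.0 kcal/mol reaction energy between the separate, relaxed molecules of the two sides, in electronic energy at ωB97X-D/6-311+G(d,p)//B3LYP-D3(BJ)/def2-SVP in the gas phase. Going from B3LYP-D3(BJ)/def2-SVP to ωB97X-D/6-311+G(d,p)//B3LYP-D3(BJ)/def2-SVP, in electronic energy in the gas phase, raises the barrier, counted from the separated molecules, by 3.4 kcal/mol.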